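What changes in this boron adduct, and what margin belongs on its barrier?

Look at what sits around the reacting atoms in the step as drawn: `C[C@H](OC(C)(C)C)[CH:6]=[O+:3][BH3-:7]>>C[C@H](OC(C)(C)C)[CH2:6][O:3][BH2:7]`. As drawn, from left to right, this step is a hydride shift from boron to carbon in the Lewis adduct of a borane and a carbonyl compound.

On the left, the aldehyde carbon C6 carries one hydrogen and a double bond to O3, and its third neighbour is a stereocentre bearing a methyl group, a hydrogen and a tert-butoxy oxygen. O3 is bonded to C6 and to B7 and carries the formal positive charge. B7 carries three hydrogens, H7 among them, and the formal negative charge. The molecule on the right is an alkoxyborane with no formal charge on any atom. Between the two sides, H7 passes from B7 to C6: H7-C6 forms and B7-H7 breaks. C6-O3 drops to a single bond. On the right, C6 holds two hydrogens and has four neighbours, and B7 holds two hydrogens and has three neighbours, O3 among them.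

Every structure stays as optimised in the gas phase; a solvent model changes the energy alone; each barrier stands above the reactant at its lowest located minimum; one level serves throughout, B3LYP-D3(BJ)/def2-SVP, and the energies are electronic. The barrier of this step is 17.2 kcal/mol in a conductor-like polarizable continuum model of acetonitrile, 17.6 kcal/mol in the SMD (solvation model based on density) continuum model of acetonitrile; that makes a shift of +0.4 kcal/mol. Taking the 257 counted steps of the class together, the same change of model shifts the barrier by +0.6 kcal/mol in the median, and by +0.3 kcal/mol to +0.8 kcal/mol in eight of ten; this step, itself counted, lies within that span. Where a further step of this class comes in, its barrier in the conductor-like model of acetonitrile plus 0.6 kcal/mol stands for the one in the SMD model of acetonitrile, plus or minus 0.3 kcal/mol, the span's greatest distance from the median; the margin speaks of the shift alone and leaves open whether either model is right. Worked through for this step, 17.2 kcal/mol plus 0.6 kcal/mol equals 17.8 kcal/mol; the barrier computed in the SMD model of acetonitrile is 17.6 kcal/mol, and that leaves 0.2 kcal/mol, inside the margin; the barrier in the conductor-like model of acetonitrile, left as it is, lies 0.4 kcal/mol from the value computed in the SMD model of acetonitrile.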